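Notes to self on a forecast versus the calculation for `C#[C:2][NH:7][C:4](=O)[OH:6]>>O=[C:4]=[NH:7].C#[C:2][OH:6]`. What the forecaster could see: the drawn structures of `C#CNC(=O)O` and of the two products `N=C=O` and `C#CO`, the bonds that change, the method and the medium. What it could not see: any number of the calculation.

Reading the drawing myself. In the reactant, N7 carries the alkynyl carbon C2 and the carbonyl carbon C4, and C4 carries the hydroxyl oxygen O6. On the product side the hydroxyl group sits on C2, and N7 and C4 stay bonded to each other in the other molecule. So O6-C2 forms, N7-C2 breaks and C4-O6 breaks. The reacting atoms C2, N7, C4 and O6 make a ring of four atoms at the transition state.

Now the forecaster's reasoning. The forecaster reasoned that the angles at C2 and O6 in such a ring would be unfavourable, and that O6 would have to bridge two carbons through two weak partial bonds. It reasoned that the lone pair on N7 is shared with the carbonyl group in the reactant, and that this should make N7-C2 costly to break. The forecaster argued that C2 would want to stay linear next to the triple bond, and that bending it should cost extra. On the barrier it expected a high value for these reasons. The forecaster thought the products should lie above the reactant, and it concluded that the transition state would be late. At that geometry it expected N7-C2 to be stretched and largely broken. It expected O6-C2 to be still long, though somewhat shorter than N7-C2.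

Next, the geometry from the calculation. The saddle point shows lengths of 1.51 Å for O6-C2 and 1.51 Å for N7-C2 and 1.83 Å for C4-O6 at the transition state. A word on terms: by bond order is meant the Wiberg bond order in the IAO basis, by charge the IAO charge, at B3LYP-D3(BJ)/def2-SVP on the data set's geometries. For the two bonds at C2 the calculation gives an O6-C2 bond order of 0.74 at the transition state and an N7-C2 bond order of 0.81. For the two bonds at C4 it gives a C4-O6 bond order of 0.41 and an N7-C4 bond order of 1.43. On how far each bond at C2 has come: O6-C2 has made 64% of its change in bond order, and N7-C2 has made 29% of its change in bond order. For the third bond, C4-O6 has made 62% of its change in bond order. Comparing the two breaking bonds, the bond order of N7-C2 at the transition state, 0.81, is larger than that of C4-O6, 0.41. As an average, the three forming and breaking bonds have made 52% of their change in bond order on average at the transition state.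

Now the energies, with the convention written down once: energies are given in electronic energy at B3LYP-D3/TZVP in the gas phase, unless something else is named, and a barrier is counted from the reactant as the data set optimised it on its own. The energies are the RGD1 data set's own, at B3LYP-D3/TZVP; the set assigned the saddle point to this reaction with a trained classifier and reports no path followed from it at a DFT level; bond orders and charges are ours, at B3LYP-D3(BJ)/def2-SVP on the data set's geometries. For the forward step the calculation gives a barrier of 79.6 kcal/mol in electronic energy at B3LYP-D3/TZVP in the gas phase (above the reactant as the data set optimised it on its own). Between the two sides it gives a reaction energy of 26.5 kcal/mol in electronic energy at B3LYP-D3/TZVP in the gas phase (between the molecules of the two sides, each as the data set optimised it on its own). For the back reaction it gives a 53.1 kcal/mol reverse barrier in electronic energy at B3LYP-D3/TZVP in the gas phase (above the separate products, each as the data set optimised it on its own).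

The verdicts, item by item. On the energy: the blind forecast of 58.0 kcal/mol for the barrier in electronic energy at B3LYP-D3/TZVP in the gas phase (above the reactant as the data set optimised it on its own) came out 21.6 kcal/mol too low. On the forming bond: the blind forecast of 1.85 Å for O6-C2 at the transition state came out 0.34 Å too long. On the breaking bond at nitrogen: the forecast of 1.95 Å for N7-C2 came out 0.44 Å too long. On the position of the saddle point: the blind forecast that the transition state would be late does not hold: the transition state is central.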